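A: The forecaster thought at once of the ring that would be left behind.
B: Left behind by what? Show me the step.
A: This one: `O=[C:2]1[C@@H:8]2[CH:11]=[CH:5][C@:4](c3ccccc3)([O:1]1)[CH:10]=[C:3]2Cl>>O=[C:2]=[O:1].Cl[c:3]1[cH:8][cH:11][cH:5][c:4](-c2ccccc2)[cH:10]1`. As drawn, from left to right, this step is a retro-Diels-Alder loss of carbon dioxide from the bicyclic adduct of a 2-pyrone and an alkyne. C2 is the carbonyl carbon, bonded to C8 and to O1, and O1 is bonded to C4. C4 carries the phenyl group and C3 carries the chlorine. The two bonds that break are C8-C2 and C4-O1.
B: Which ring did the forecaster mean?
A: The forecaster reasoned that C3, C8, C11, C5, C4 and C10 would become a benzene ring.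
B: Would the two breaking bonds go alike?
A: The forecaster thought they would differ. It reasoned that C4 would acquire partial positive character as C4-O1 stretched, and it thought the phenyl group could delocalize that character.
B: And the other bond?
A: The forecaster judged that C8-C2 would be less polarized and harder to stretch. It concluded that the carbon-oxygen bond should be the more advanced of the two, and that C8-C2 should be the shorter at the transition state.
B: How high should the climb be?
A: The forecaster argued that the ring gained in the step should lower the barrier below that of an unassisted bond cleavage. It reasoned that two bonds would still have to be weakened. It thought the chlorine on C3 would slightly retard the step, and it thought the phenyl on C4 would assist.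
B: And the look of the transition state?
A: The forecaster judged it central, with both bonds roughly midway in stretching.
B: Then to the calculation. How high is the barrier?
A: Unless something else is named, an energy here is an enthalpy at ωB97X-D/def2-TZVP on geometries from B3LYP-D3(BJ)/def2-SVP in the gas phase, and a barrier is counted from the minimum at the reactant end of the path. On the geometries optimised at B3LYP-D3(BJ)/def2-SVP, the saddle point's and those of the minima on both sides, the barrier in enthalpy above the minimum at the reactant end of the path in the gas phase comes to 9.5 kcal/mol at B3LYP-D3(BJ)/def2-SVP, 9.1 kcal/mol at B3LYP/6-31G(d), 14.2 kcal/mol at ωB97M-V/def2-TZVP, 14.9 kcal/mol at ωB97X-D/def2-SVP and 13.1 kcal/mol at ωB97X-D/def2-TZVP. The blind forecast of 27.0 kcal/mol for the barrier in enthalpy above the minimum at the reactant end of the path at ωB97X-D/def2-TZVP//B3LYP-D3(BJ)/def2-SVP in the gas phase lies 13.9 kcal/mol over the calculated value.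
B: How does the step end in energy?
A: The step as a whole comes with a reaction energy of -54.7 kcal/mol in enthalpy between the minima at the two ends of the path at ωB97X-D/def2-TZVP//B3LYP-D3(BJ)/def2-SVP in the gas phase.
B: Now the two bonds that break. What happens to the carbon-carbon one?
A: The optimised structures have a C8-C2 distance of 1.55 Å at the reactant end of the path and a C8-C2 distance of 1.68 Å at the transition state. The forecast of 2.05 Å for C8-C2 is 0.37 Å longer than the calculated value.
B: And the carbon-oxygen one?
A: Here the path runs from a C4-O1 distance of 1.47 Å at the reactant end of the path to a C4-O1 distance of 1.92 Å at the transition state. The forecast of 2.25 Å for C4-O1 is 0.33 Å longer than the calculated value.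
B: Lengths are one measure. What do the bond orders say?
A: The charges are IAO charges and the bond orders are of Wiberg's kind, in the IAO basis, at B3LYP-D3(BJ)/def2-SVP. The transition state has C8-C2 with a bond order of 0.73 at the transition state and C4-O1 with a bond order of 0.46.
B: And the bonds around them?
A: Around the ring the transition state has C11-C5 with a bond order of 1.78, C3-C10 with a bond order of 1.69 and C4-C10 with a bond order of 1.12. The carbon dioxide unit shows O1-C2 with a bond order of 1.35.
B: How far have the two breaking bonds come?
A: C8-C2 has covered 20% of the way to its product bond order. C4-O1 has covered 48% of the way to its product bond order. On average the two breaking bonds stand at 34% of their change in bond order. The blind forecast that the transition state would be central does not hold: the saddle point is early.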